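A: Start with the open chain, `C/[N:2]=[C:4](O)\[CH:1]=[CH:8]\N`. N2 carries a methyl group and is doubly bonded to C4. C4 bears a hydroxyl group and is singly bonded to C1. C1 is doubly bonded to C8, and C8 bears an amino group.

B: And the product is `C[N:2]1[C:4](O)=[CH:1][CH:8]1N`, a ring of four atoms. What has to happen in the drawing?

A: C8-N2 forms, which closes the ring. C4-N2 drops to a single bond. C1-C8 drops to a single bond. C4-C1 rises to a double bond. The methyl, hydroxyl and amino groups stay where they are.

B: What would one say from the structures alone?

A: The forecaster reasoned that the two ends of the chain bond while the double bonds shift and nothing else breaks. It therefore expected a single event with one transition state and no intermediate.

B: And the place of that transition state?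

A: The forecaster argued that the open chain enjoys a conjugation between its amino and hydroxyl ends that would be given up on closure. It thought that the small ring would be costly as well, so the closure should run against the energy. From that the forecaster inferred a transition state that would look like the product.

B: The height?

A: The forecaster reasoned that the closure would have to pay the reverse opening's own barrier plus that energy cost.

B: Then let us walk the path. Conventions, please.

A: For the energies, barriers are counted from the minimum at the reactant end of the path; unless something else is named they are given in electronic energy, in the gas phase, at B3LYP-D3(BJ)/def2-SVP. For the bonding, charges are IAO charges and bond orders are Wiberg bond orders in the IAO basis.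

B: Where does the N2 to C8 contact stand on the way up?

A: The calculation gives a point on the climb: 26% into the stretch of the path in which the bonds change, the electronic energy at B3LYP-D3(BJ)/def2-SVP in the gas phase stands at 40.6 kcal/mol above the minimum at the reactant end of the path; C8-N2 is 2.36 Å long (bond order 0.21).

B: How high is the top?

A: The calculation puts there a 44.9 kcal/mol barrier in electronic energy above the minimum at the reactant end of the path at B3LYP-D3(BJ)/def2-SVP in the gas phase. With the second functional on the same geometries it gives a 45.4 kcal/mol barrier in electronic energy above the minimum at the reactant end of the path at ωB97M-V/def2-TZVP//B3LYP-D3(BJ)/def2-SVP in the gas phase.

B: Against the estimate?

A: On the height, the blind forecast of 40.0 kcal/mol for the barrier in electronic energy above the minimum at the reactant end of the path at B3LYP-D3(BJ)/def2-SVP in the gas phase came out 4.9 kcal/mol too low.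

B: Where on the path is the top?

A: By the calculation, the transition state lies at 48% of the stretch of the path in which the bonds change. On its position, the blind forecast that the transition state would be late does not hold: judged by how far the bond changes have come, the transition state is central.

B: Now look at the ring bond at the product end of the stretch.

A: The calculation shows the closing ring there: 99% into the stretch of the path in which the bonds change, the electronic energy at B3LYP-D3(BJ)/def2-SVP in the gas phase stands at 32.4 kcal/mol above the minimum at the reactant end of the path; C8-N2 is 1.63 Å long (bond order 0.81).

B: Is there any stop in between?

A: On the shape of the path, the blind forecast that the path would run in one stage holds: the path runs in one stage.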